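`C[C:3]1=[C:5](F)[CH2:7][S:8](=O)(=O)[CH2:4]1>>C[C:3]([C:5](F)=[CH2:7])=[CH2:4].O=[S:8]=O`

`C[C:3]1=[C:5](c2ccccc2Cl)[CH2:7][S:8](=O)(=O)[CH2:4]1>>C[C:3]([C:5](c1ccccc1Cl)=[CH2:7])=[CH2:4].O=[S:8]=O`

Taken from left to right as drawn, the one reaction is a cheletropic loss of sulfur dioxide from a 3-sulfolene to a diene and so is the other.

The single change between the two structures is the group on C5: a fluorine atom in the fluoro member, a 2-chlorophenyl group in the 2-chlorophenyl member. The left-hand side of each reaction is one molecule, a five-membered ring of one sulfur atom and four carbon atoms. In this ring, S8 bears two oxygen atoms and is bonded to C7 and C4, while C3 and C5 share a double bond. The right-hand side of each reaction holds two molecules: sulfur dioxide, made up of S8 and its two oxygen atoms, and an open-chain diene. The bond changes are the same in both members. C7-S8 and C4-S8 break, so S8 has no bond to carbon on the right-hand side. C7-C5 rises to a double bond, C3-C4 rises to a double bond, and C5-C3 drops to a single bond. The diene chain runs C4, C3, C5, C7, with C4 and C7 as its methylene ends. On both sides the changed group stands directly on C5, an atom whose bonds change. On the left-hand side it is next to C7, one of the two carbon atoms bonded to S8, and C3 separates C5 from C4. On the right-hand side C5 is an inner carbon of the diene.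

Lower means more negative or less positive, and a lower member is named only where the two differ by more than 1.0 kcal/mol; the four numbers rest on the structures optimised at B3LYP-D3(BJ)/def2-SVP; the reaction energies compared are electronic ones, for the gas phase; for both members the reaction energy is taken between the separate, relaxed molecules of the two sides, right-hand side less left-hand side.

The reaction energies at B3LYP-D3(BJ)/def2-SVP are 5.1 kcal/mol (the fluoro member) and 11.0 kcal/mol (the 2-chlorophenyl member); the fluoro member's reaction energy is the lower of the two, by 5.9 kcal/mol.

At ωB97M-V/def2-TZVP the reaction energy of the fluoro member is 15.1 kcal/mol and that of the 2-chlorophenyl member 20.0 kcal/mol; the two differ by 4.9 kcal/mol, with the fluoro member the lower.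

The difference, the 2-chlorophenyl member's reaction energy less the fluoro member's, is what a formal exchange would cost or give: the 2-chlorophenyl member's reaction forwards together with the fluoro member's backwards.

The fluoro member's reaction energy shifts by +10.0 kcal/mol between B3LYP-D3(BJ)/def2-SVP and ωB97M-V/def2-TZVP; the 2-chlorophenyl member's shifts by +9.0 kcal/mol; that takes the difference from +5.9 kcal/mol to +4.9 kcal/mol: a change of 1.0 kcal/mol.

In this class, where 397 pairs of 293 reactions are counted, the median shift of a reaction energy is 9.1 kcal/mol in size, the median change of a difference 0.7 kcal/mol; eight in ten differences change by 1.5 kcal/mol or less; for the 300 pairs that can be ranked at B3LYP-D3(BJ)/def2-SVP, the ranking at ωB97M-V/def2-TZVP is the same in 269, reversed in none and too close to call in 31; that count includes this pair.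

If a further pair from the class is to be judged, take the difference as it stands at B3LYP-D3(BJ)/def2-SVP and use that value at ωB97M-V/def2-TZVP: eight pairs out of ten stay within 1.5 kcal/mol; the ranking is kept in 269 of 300 ranked pairs; for a single reaction energy the median shift is 9.1 kcal/mol, two times the difference's 0.7 kcal/mol or more; the accuracy of either level is not what these counts test.

For this pair the rule is off by 1.0 kcal/mol, a miss within the 1.5 kcal/mol that covers eight pairs in ten; the fluoro member stays the lower member, at B3LYP-D3(BJ)/def2-SVP and at ωB97M-V/def2-TZVP.

How often such an estimate holds was counted on some computed cases of the class; for further cases it may hold less often.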